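One group separates these two reactions: the tert-butoxy group of `C#CCOC(C)(C)C` takes the place of the trifluoroacetyl group of `C#CCC(=O)C(F)(F)F`. Everything else is shared. Each alkyne meets the same carbene, `[Cl:4][C:3][Cl:1]`, whose carbon C3 carries Cl1 and Cl4. The tert-butoxy member runs as `[Cl:4][C:3][Cl:1].CC(C)(C)OC[C:5]#[CH:9]>>CC(C)(C)OC[C:5]1=[CH:9][C@:3]1([Cl:4])[Cl:1]`, and the trifluoroacetyl member as `[Cl:4][C:3][Cl:1].O=C(C[C:5]#[CH:9])C(F)(F)F>>O=C(C[C:5]1=[CH:9][C@@:3]1([Cl:4])[Cl:1])C(F)(F)F`.

Two bonds form in each reaction, C3-C9 and C3-C5. Each product, `CC(C)(C)OCC1=CC1(Cl)Cl` and `O=C(CC1=CC1(Cl)Cl)C(F)(F)F`, carries a three-membered ring.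

Where does the varied group sit? It stands on the methylene carbon attached to C5. That methylene carbon is no reacting atom, and the group stands one atom away from C5 and two atoms away from C9. Two questions are now open. How high is the barrier with each group? And what do the reacting atoms look like at each transition state?

The energies need a convention: barriers are counted from the separated molecules; unless something else is named they are given in electronic energy, in the gas phase, at ωB97M-V/def2-TZVP//B3LYP-D3(BJ)/def2-SVP. Across the pair, going from the trifluoroacetyl member to the tert-butoxy member lowers the barrier in electronic energy above the separated molecules at ωB97M-V/def2-TZVP//B3LYP-D3(BJ)/def2-SVP in the gas phase by 1.8 kcal/mol, from 4.3 kcal/mol to 2.5 kcal/mol.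

What does each transition state look like? The group stands one atom off C5. The distance to ask about next is C3-C5. Across the pair, C3-C5 at the transition state of the tert-butoxy member, 2.14 Å, is longer than that bond at the transition state of the trifluoroacetyl member, 2.06 Å. At the terminal carbon, C3-C9 at the transition state of the tert-butoxy member, 2.64 Å, is longer than that bond at the transition state of the trifluoroacetyl member, 2.60 Å.

How do the two distances compare inside one structure? Inside the tert-butoxy member, C3-C5 at the transition state of the tert-butoxy member, 2.14 Å, is shorter than C3-C9, 2.64 Å. Inside the trifluoroacetyl member, C3-C5 at the transition state of the trifluoroacetyl member, 2.06 Å, is shorter than C3-C9, 2.60 Å.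

What about the charges on the three carbons? For the terms used from here on, by bond order is meant the Wiberg bond order in the IAO basis, by charge the IAO charge, at B3LYP-D3(BJ)/def2-SVP. In those terms, the two members are about the same in the charge on C3, the charge on C9 and the charge on C5, all at the transition state.

How far along the path does each structure stand? The transition state is early in both members.

Where does the step end, once the ring is closed? The reaction energy in electronic energy between the separate, relaxed molecules of the two sides at ωB97M-V/def2-TZVP//B3LYP-D3(BJ)/def2-SVP in the gas phase for the trifluoroacetyl member, -67.9 kcal/mol, and that for the tert-butoxy member, -68.5 kcal/mol, are about the same.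

With the method used for the geometries, how do the two barriers compare? The barrier in electronic energy above the separated molecules at B3LYP-D3(BJ)/def2-SVP in the gas phase for the trifluoroacetyl member, -2.4 kcal/mol, and that for the tert-butoxy member, -3.0 kcal/mol, are about the same.

Does the C3-C5 distance go along with the barrier here?

In this pair the lower barrier in electronic energy above the separated molecules at ωB97M-V/def2-TZVP//B3LYP-D3(BJ)/def2-SVP in the gas phase goes with the longer C3-C5 distance at the transition state.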